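How far along its path does the saddle point of the step `C[Si:9](C)(C)[N:4]1C[C@H](C2CC2)[C:6]1=[O:7]>>C[Si:9](C)(C)[O:7][C:6]1=[N:4]C[C@@H]1C1CC1` lie, and where does that place the step among others of its class?

The answer begins with the groups on and next to the reacting atoms. N4 carries a trimethylsilyl group through Si9, and Si9 bears three methyl groups besides N4. N4 is also bonded to C6 and to a methylene carbon. C6 carries O7 as a carbonyl oxygen, and its third neighbour is a ring carbon that bears one hydrogen and a cyclopropyl group. So the cyclopropyl group sits on the carbon next to C6, and the methylene carbon sits next to N4. In the reactant, O7 is bonded to C6 alone.

The reactant is a four-membered cyclic amide, a lactam whose ring consists of the nitrogen, the methylene carbon, the carbon with the cyclopropyl group and the carbonyl carbon. The cyclopropyl group is a three-membered carbon ring attached through one of its carbons. The product also has a four-membered ring, which now holds a carbon-nitrogen double bond and has a silyloxy group on the carbon of that double bond.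

The step drawn here, read from left to right, is a 1,3-shift of a silyl group from nitrogen to oxygen.

N4, C6 and O7 form a chain of three atoms, and Si9 passes from one end of that chain to the other. Si9-O7 forms, a new bond between the silicon and the former carbonyl oxygen. Si9-N4 breaks. N4-C6 rises to a double bond. C6-O7 drops to a single bond. In the product, N4 is bonded to C6 and the methylene carbon, and O7 is bonded to C6 and Si9. The three methyl groups remain on Si9, and the cyclopropyl group remains on the carbon next to C6. The methylene carbon keeps its two hydrogens and its place in the ring.

How far a bond has come means the share that it has made of its change in Wiberg bond order between the path's two ends; energies are electronic, at B3LYP-D3(BJ)/def2-SVP, in the gas phase, counted from the minimum at the reactant end of the path. This step's barrier is 38.6 kcal/mol and its reaction energy +12.6 kcal/mol. The saddle point has Si9-O7 at 2.07 Å (bond order 0.37) and Si9-N4 at 2.15 Å (bond order 0.41). At the saddle point the two forming and breaking bonds have come 51% of their way on the mean; its class, 46 steps computed alike, has a median of 51%, with eight of ten from 48% to 55%: this step lies inside that span. Of these steps the half with a reaction energy of +9.2 kcal/mol or under has its saddle points at a median of 49%, the other half at 53%: in this class the bonds have come less far at the saddle points of the less uphill steps; this step is of the more uphill half. Three classes, computed alike and ordered by their median reaction energies, each with that median and, behind it, the median of how far the bonds have come at its saddle points: 45 steps of the kind an addition of a singlet carbene to an alkyne (a cyclopropene forms): -66.8 kcal/mol, 26%; 43 steps of the kind a retro-Diels-Alder loss of an alkene from a bicyclooctadiene to an arene: -10.3 kcal/mol, 50%; this step's own class, 46 steps: +9.2 kcal/mol, 51%.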